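Which groups sit on the reacting atoms of this reaction, `C1CC([C@@H:9]2[CH:1]=[CH:7][CH:5]=[CH:8]2)C1>>C1CC([C:9]2=[CH:1][CH:7]=[CH:5][CH2:8]2)C1`? As drawn, from left to right, this step is a [1,5]-sigmatropic hydrogen shift. Read the reactant with me, and you find a five-membered carbon ring, a cyclopentadiene, with one saturated ring carbon, C9. What does C9 carry? It bears the hydrogen H9 and a cyclobutyl group, and inside the ring it is joined to C1 and C8. And its two ring neighbours? C1 and C8 each bear one hydrogen and no other group. C7 and C5 complete the ring, and each of them bears one hydrogen too. Is there a second substituent on the ring? No, the cyclobutyl group on C9 is the only one. The reactant has its two double bonds at C1-C7 and C5-C8, and the single bond C7-C5 joins them.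

Now, which bonds change? Start with the hydrogen. H9-C9 breaks and H9-C8 forms, so H9 passes from C9 to the adjacent ring carbon. What becomes of the double bonds? C9-C1 rises to a double bond, and C7-C5 rises to a double bond. C1-C7 drops to a single bond, and C5-C8 drops to a single bond. Does any bond of the four-membered ring change? None does, and the bond from C9 to the cyclobutyl group stays in place as well.

What is new in the product, `[CH:7]1=[CH:5][CH2:8][C:9](C2CCC2)=[CH:1]1`? C8 is a methylene carbon, bearing the former H9 and its own hydrogen, and C9 bears the cyclobutyl group on a ring double bond and has no hydrogen.

Gas phase, electronic energies, barriers from the reactant at its lowest located minimum; the geometries come from B3LYP-D3(BJ)/def2-SVP.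

This step's barrier reads 23.8 kcal/mol at B3LYP/def2-SVP and 24.6 kcal/mol at B3LYP-D3(BJ)/def2-SVP, a move by +0.8 kcal/mol.

Over 502 steps of the class, computed alike, that change has a median of -1.2 kcal/mol; its middle eight tenths run from -2.9 kcal/mol to +0.6 kcal/mol: this step lies over the upper end of that span.

What to allow for on a next step of this class computed alike: 1.8 kcal/mol around the barrier at B3LYP/def2-SVP with the class's median added, as in eight of ten or more of these steps.

On this step itself 23.8 kcal/mol with the median added gives 22.6 kcal/mol, 2.0 kcal/mol from the 24.6 kcal/mol at B3LYP-D3(BJ)/def2-SVP: outside that allowance.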